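The one bond to make in `C/[C:9]([CH+][CH:2]=[CH2:1])=[CH:5]\F>>C[C:9]1=C[CH+:2][CH2:1][C@H:5]1F` is C1-C5; C1-C2 and C9-C5, both drawn double, each drop to a single bond. As drawn, from left to right, this step is a 4 pi electrocyclic ring closure of a pentadienyl cation. The reactant is an open chain of five carbons, running C1, C2, an unlabelled carbon, C9, C5, and it carries one positive charge, drawn on the unlabelled carbon in the middle. That middle carbon bears one hydrogen and links the two double bonds. C1 is the methylene end of the chain, with two hydrogens and no other group on it. C2 bears one hydrogen. C9 bears the methyl group, the one carbon branch on the chain. C5, the other end, bears one hydrogen and one fluorine. The C9-C5 double bond is drawn with a fixed geometry: the fluorine on C5 stands on the same side as the methyl group on C9, and the hydrogen on C5 stands on the side of the middle carbon. The two atoms that have to meet therefore differ: C1 is a plain methylene, and C5 carries the fluorine. C1 and C5 are the two ends of the chain, so the new C1-C5 bond closes a ring of five carbons, with the methyl carbon outside it. In the product, C5 is a saturated ring carbon bearing hydrogen and fluorine, and it is a stereocentre as drawn. C1 is a ring methylene, a new double bond joins C9 to the unlabelled carbon, and the positive charge is drawn on C2. Counted from the reactant at its lowest located minimum: electronic energies, gas phase, geometries from B3LYP-D3(BJ)/def2-SVP throughout. 12.5 kcal/mol at B3LYP-D3(BJ)/def2-SVP, 12.3 kcal/mol at B3LYP-D3(BJ)/def2-TZVP: this step's barrier moves by -0.2 kcal/mol between the two. For that change the class's median is 0.0 kcal/mol over 188 steps computed alike; eight of ten lie between -0.8 kcal/mol and +0.4 kcal/mol; this step lies inside that span. A small median move, 0.0 kcal/mol: what counts on a next step of this class computed alike is the allowance, 0.8 kcal/mol around the barrier at B3LYP-D3(BJ)/def2-SVP with the median added: it held in eight of ten or more of these steps. For this step too the sum came within the allowance: 12.5 kcal/mol, 0.2 kcal/mol from its barrier at B3LYP-D3(BJ)/def2-TZVP; with nothing added the two barriers lie 0.2 kcal/mol apart; this step is itself among the 188 steps counted.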